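Start with what sits around the reacting atoms. The first molecule, `[NH2+]=[C:6]([NH-:4])/[CH:9]=[NH+:7]\[CH2-:3]`, is a short chain: a methylene end C3 carrying a formal negative charge, joined to the positively charged nitrogen N7, then the carbon C9, then C6. On C6 hang two nitrogens, one of them N4 with a formal negative charge, the other a positively charged amino group. The second molecule is propane, `C[CH2:1]C`, and the atom that matters there is its middle carbon C1, flanked by two methyl groups and holding the hydrogen H1.

The product is `C[CH:1](C)[CH2:3][NH:7][CH:9]=[C:6](N)[NH2:4]`. Reading one drawing against the other, C1-H1 breaks, C1-C3 forms and N4-H1 forms. The middle carbon of propane hands its hydrogen to N4 and takes up the methylene end in exchange. Inside the chain, N7-C9 drops to a single bond, as does the bond from C6 to the positively charged amino group, and C6-C9 rises to a double bond. All formal charges are gone in the product, which carries two amino groups on C6.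

For a chemist planning to use an unactivated alkane this way, the practical question is plain: how high is the barrier for this step? And a second question comes with it: how does that number depend on the level of theory chosen for the energy, when the structures stay as they were optimised?

A word on conventions comes before any energy: the level is B3LYP-D3(BJ)/def2-SVP in the gas phase and the energies are given in electronic energy, unless something else is named; a barrier is counted from the separated molecules.

The calculation finds a barrier of 37.7 kcal/mol in electronic energy above the separated molecules at B3LYP-D3(BJ)/def2-SVP in the gas phase. Leaving out the dispersion correction, the same step has a barrier of 44.4 kcal/mol in electronic energy above the separated molecules at B3LYP/def2-SVP//B3LYP-D3(BJ)/def2-SVP in the gas phase. Next in the row stands a barrier of 40.7 kcal/mol in electronic energy above the separated molecules at M06-2X/def2-TZVP//B3LYP-D3(BJ)/def2-SVP in the gas phase. The fourth value is a barrier of 41.1 kcal/mol in electronic energy above the separated molecules at ωB97M-V/def2-TZVP//B3LYP-D3(BJ)/def2-SVP in the gas phase.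

Now the differences against the level of the geometries, in the same order. For the dispersion term, at B3LYP-D3(BJ)/def2-SVP, in electronic energy, the D3(BJ) dispersion term lowers the barrier, counted from the separated molecules, by 6.7 kcal/mol. For the second comparison, in electronic energy in the gas phase, the change from B3LYP-D3(BJ)/def2-SVP to M06-2X/def2-TZVP//B3LYP-D3(BJ)/def2-SVP raises the barrier, counted from the separated molecules, by 3.1 kcal/mol. Finally, in electronic energy in the gas phase, the change from B3LYP-D3(BJ)/def2-SVP to ωB97M-V/def2-TZVP//B3LYP-D3(BJ)/def2-SVP raises the barrier, counted from the separated molecules, by 3.4 kcal/mol.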